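`C[C:8]1=[C:3](C)[C@H:6](F)[C:5]1=O>>C[C:8](/[C:3](C)=[CH:6]\F)=[C:5]=O` `C[C:8]1=[C:3](C)[C@@H:6](C(F)(F)F)[C:5]1=O>>C[C:8](/[C:3](C)=[CH:6]\C(F)(F)F)=[C:5]=O`

Taken from left to right as drawn, the one reaction is an electrocyclic ring opening of a cyclobutenone to a vinylketene and so is the other.

A single group separates the two structures: the fluoro member carries a fluorine atom on C6, and the trifluoromethyl member carries a trifluoromethyl group there. On the left-hand side of each reaction stands a four-membered carbon ring made up of C3, C6, C5 and C8, with C5 as the carbonyl carbon and a methyl group on each of C8 and C3. On the right-hand side stands an open chain running from C5 through C8 and C3 to C6, with the oxygen on C5 at one end of it. Between the two sides, C5-C6 is lost and the ring with it. C5-C8 rises to a double bond, C3-C6 rises to a double bond, and C8-C3 drops to a single bond; all of this is the same in both members. The group that differs sits on C6 on both sides, and is thus attached directly to an atom whose bonds change. On the left-hand side C6 is the ring carbon between C3 and C5; on the right-hand side it is the carbon at the other end of the chain, bearing the group and one hydrogen. C3 is its neighbour on both sides, C5 on the left-hand side alone.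

The level B3LYP-D3(BJ)/def2-SVP and the gas phase are common to the four reaction energies; both reaction energies are defined alike: the difference between the reactant and the product, each at its lowest located minimum, with the left-hand side subtracted; the same structures, optimised at B3LYP-D3(BJ)/def2-SVP, are used for both kinds of energy, and the harmonic frequencies come from that level; two reaction energies within 1.0 kcal/mol of each other are too close to call; otherwise the more negative one is named as the lower; in the free energies the temperature is 298.15 K and each molecule is an ideal gas at 1 atm.

In electronic energy the fluoro member shows a reaction energy of 2.5 kcal/mol, the trifluoromethyl member one of 6.3 kcal/mol: the fluoro member is lower in reaction energy by 3.8 kcal/mol.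

The fluoro member's reaction energy in free energy amounts to 2.1 kcal/mol, the trifluoromethyl member's to 6.0 kcal/mol: a difference of 3.9 kcal/mol, and the fluoro member lies lower.

The difference, the trifluoromethyl member's reaction energy less the fluoro member's, is itself a reaction energy: that of a formal exchange, the trifluoromethyl member's reaction run forwards and the fluoro member's run backwards.

The shifts from electronic energy to free energy are -0.4 kcal/mol (the fluoro member) and -0.3 kcal/mol (the trifluoromethyl member); the difference was +3.8 kcal/mol and becomes +3.9 kcal/mol: a change of 0.1 kcal/mol.

Within the class (275 counted pairs from 256 reactions), a reaction energy shifts by 2.0 kcal/mol in the median, a difference by 0.5 kcal/mol (sizes only); eight in ten differences change by 1.0 kcal/mol at most; ranking is possible in electronic energy for 198 pairs: in free energy the ranking comes out the same in 188, opposite in none, too close to call in 10; that count includes this pair.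

Given a further pair from this class, take the difference as it stands in electronic energy and use that value in free energy: eight pairs out of ten stay within 1.0 kcal/mol; the ranking is kept in 188 of 198 ranked pairs; the 0.5 kcal/mol of a difference compares with 2.0 kcal/mol for a reaction energy on its own: at least double; what is measured is the change of the kind of energy, not the error of the harmonic treatment.

In this pair the difference changes by 0.1 kcal/mol, within the rule's 1.0 kcal/mol; the fluoro member stays the lower member, in electronic energy and in free energy.

How often such an estimate holds was counted on some computed cases of the class; for further cases it may hold less often.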